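What lay before the forecaster were the structures, the bonds that change, the level and the medium; every number of the calculation stayed out of its sight. The reaction as drawn is `C[CH:4]=[N+:7]=[N-:6].COC[C:2]1=[CH:9]CCC1>>COC[C@:2]12CCC[C@H:9]1[N:6]=[N:7][C@@H:4]2C`. The step drawn here, read from left to right, is a 1,3-dipolar cycloaddition of a diazo compound to an alkene. Partner A is `C[CH:4]=[N+:7]=[N-:6]`, which bears C4, N6 and N7, and partner B is `COC[C:2]1=[CH:9]CCC1`, which bears C2 and C9.

The structures alone settle a good deal. In partner A, C4 carries a methyl group and one hydrogen and is joined to N7, and N7 is joined to the terminal N6. Partner B is a five-membered carbocycle with its double bond between C2 and C9. C2 carries the methoxymethyl arm, while C9 carries one hydrogen. Two bonds must form, C4-C2 and N6-C9, and they close a new five-membered ring of C4, N7, N6, C9 and C2 on the old ring. As drawn, C4-N7 drops to a single bond, and so does C2-C9. In the drawn product, C2 is bonded to four carbons.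

The forecaster reasoned that the methyl group would make partner A a slightly better electron donor. To the forecaster, C4 would normally prefer the alkene carbon with fewer substituents and stronger electrophilic character. The forecaster argued that joining C4 to C2 would mean a poorer electronic match. The forecaster concluded that this pairing would lift the barrier above that of simpler partners. The forecaster expected C4-C2 to be the longer and less developed of the two new bonds at the transition state. N6-C9 was expected to be a little shorter, with the nitrogen end closing in on C9. Both distances were expected to stay above the length of a single bond. The forecaster pictured the dipole as still weakly engaged at the saddle point. It concluded that the transition state would be early, with the new ring hardly formed and the alkene double bond only slightly disturbed.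

Turning to the calculation, here the level is B3LYP-D3(BJ)/def2-TZVP//B3LYP-D3(BJ)/def2-SVP in the gas phase, energies are told in electronic energy and a barrier is measured from the separated molecules, save where something else is named. The path runs over a saddle point with a single imaginary frequency of 428i cm-1. Between the two ends of the step lies a reaction energy that comes to -31.6 kcal/mol between the separate, relaxed molecules of the two sides, in electronic energy at B3LYP-D3(BJ)/def2-TZVP//B3LYP-D3(BJ)/def2-SVP in the gas phase. The medium is the next question: at B3LYP-D3(BJ)/def2-SVP, in electronic energy, the SMD (solvation model based on density) continuum model of acetonitrile in place of the gas phase moves the barrier, counted from the separated molecules, by 0.3 kcal/mol: the two values count as about the same. A second continuum solvent gives a further entry: at B3LYP-D3(BJ)/def2-SVP, in electronic energy, the SMD (solvation model based on density) continuum model of toluene in place of the gas phase moves the barrier, counted from the separated molecules, by 0.7 kcal/mol: the two values count as about the same. The height of the climb can then be followed through the methods: level after level on the same structures (the saddle point and the minima on both sides, from B3LYP-D3(BJ)/def2-SVP), the barrier in electronic energy above the separated molecules in the gas phase reads 11.5 kcal/mol at B3LYP-D3(BJ)/def2-SVP, 10.3 kcal/mol at B3LYP-D3(BJ)/6-31G(d), 11.3 kcal/mol at PBE0-D3(BJ)/def2-SVP, 14.5 kcal/mol at ωB97X-D/def2-SVP and 14.7 kcal/mol at B3LYP-D3(BJ)/def2-TZVP. The blind forecast of 23.0 kcal/mol for the barrier in electronic energy above the separated molecules at B3LYP-D3(BJ)/def2-TZVP//B3LYP-D3(BJ)/def2-SVP in the gas phase came out 8.3 kcal/mol too high.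

The geometry of the saddle point comes next, and the finished ring provides the yardstick, with a C4-C2 distance of 1.56 Å at the product end of the path and an N6-C9 distance of 1.48 Å. The carbon end of the dipole approaches C2 with a C4-C2 distance of 2.31 Å at the transition state. The forecast of 2.35 Å for C4-C2 came out 0.04 Å too long, which counts as a hit. The nitrogen end approaches C9 with an N6-C9 distance of 2.24 Å. The forecast of 2.30 Å for N6-C9 came out 0.06 Å too long, which counts as a hit.

Electronic structure is the remaining matter. Between the frontier orbitals of the separate partners, the gap from the HOMO of partner A to the LUMO of partner B at B3LYP-D3(BJ)/def2-SVP, 6.0 eV, is larger than the gap from the HOMO of partner B to the LUMO of partner A at B3LYP-D3(BJ)/def2-SVP, 5.4 eV. For what follows, by bond order is meant the Wiberg bond order in the IAO basis, by charge the IAO charge, at B3LYP-D3(BJ)/def2-SVP. At the saddle point, partner A has given up 0.07 e of charge at the transition state, and partner B has taken up 0.07 e of charge at the transition state. For the two new bonds, the bond order of C4-C2 at the transition state, 0.32, and that of N6-C9, 0.30, are about the same. Bonds already present in the partners have a C4-N7 bond order of 1.28 at the transition state, a C2-C9 bond order of 1.51 and an N7-N6 bond order of 2.26.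

How far the ring closure has come can be read bond by bond: C4-C2 has made 33% of its change in bond order, and N6-C9 has made 31% of its change in bond order. The two forming bonds have made 32% of their change in bond order on average. C4-C2 and N6-C9 are about equally far along at the transition state. The motion across the saddle point divides as well: of the stretching of the two forming bonds in the imaginary mode, C4-C2 makes up 56%. Along the path C4-C2 and N6-C9 change together, and along the path the bonds change in one stage. As to the place of the saddle point on the path, the blind forecast that the transition state would be early holds: the saddle point is early. On the same geometries the more reliable ωB97M-V/def2-TZVP gives this step a barrier of 15.5 kcal/mol and a reaction energy of -42.7 kcal/mol.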